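Bonds to deal with in `C/[N:8]=[CH:1]/[C:2](Br)=[CH:6]\[O:4][SiH:3](C)C>>C[N:8](/[CH:1]=[C:2](/Br)[CH:6]=[O:4])[SiH:3](C)C`: N8-Si3 has to be made and O4-Si3 has to be broken. As drawn, from left to right, this step is a 1,5-shift of a silyl group from oxygen to nitrogen. Reactant now. It is an open chain with an imine at one end and a silyl enol ether at the other. N8 carries a methyl group and is double-bonded to C1. C1 bears one hydrogen and is singly bonded to C2. C2 carries the bromine and is double-bonded to C6. C6 bears one hydrogen and is singly bonded to O4. O4 is singly bonded to the silicon Si3, which carries one hydrogen and two methyl groups. Five atoms link the silicon's old and new positions: O4, C6, C2, C1 and N8. Along that chain, N8-C1 drops to a single bond, C1-C2 rises to a double bond, C2-C6 drops to a single bond and C6-O4 rises to a double bond. New in the product: an enamine nitrogen N8 bearing the silyl group, and an aldehyde at C6. Both barriers are electronic energies in the gas phase, counted from the reactant at its lowest located minimum, on geometries from B3LYP-D3(BJ)/def2-SVP. This step's barrier reads 5.6 kcal/mol at B3LYP/def2-SVP and 4.5 kcal/mol at B3LYP-D3(BJ)/def2-SVP, a move by -1.1 kcal/mol. That move has a median of -1.5 kcal/mol in its class (64 steps computed alike) and runs from -4.2 kcal/mol to -0.7 kcal/mol in eight of ten: this step lies inside that span. The allowance, 2.7 kcal/mol, is larger than the class's median move, -1.5 kcal/mol: on a next step of this class computed alike expect the barrier at B3LYP-D3(BJ)/def2-SVP within 2.7 kcal/mol of the barrier at B3LYP/def2-SVP with the median added, as in eight of ten or more of these steps; on a single step the median may bring the sum nearer or take it further off. 1.1 kcal/mol is this step's miss with nothing added, 0.4 kcal/mol its miss with the median added (5.6 kcal/mol gives 4.1 kcal/mol, against 4.5 kcal/mol at B3LYP-D3(BJ)/def2-SVP); the second is within the allowance. The 64 steps counted do not include this step.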